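The reactant `C[N:5]1[CH:9]=[CH:6]C(C)(O)N1` is a five-membered ring. N5 carries a methyl group and is bonded to the second ring nitrogen, which bears a hydrogen. C9 is bonded to N5 and is drawn with a double bond to C6. Next to C6 stands a ring carbon that holds a methyl group and a hydroxyl group.

Which bonds must change? In the product `C[C@]1(O)N[N@+:5]2(C)[CH-:9][C@H:6]12` the bond N5-C6 forms. N5, C9 and C6 then make up a ring of three atoms set inside the old ring. As drawn, N5 bears a positive formal charge, and C9 bears a negative formal charge. No bond is drawn as broken.

What would one expect from these structures alone? The forecaster reasoned that the whole cost would lie in forcing the ring nitrogen and the double bond into a small fused ring and in separating charge within it. It reasoned that the neighbouring groups would give the negative carbon no support, and that the conjugation of the nitrogen lone pair with the double bond would be given up. The forecaster concluded that the barrier would be large. It expected a transition state close to the product in shape, since the new bond should have to shorten a long way beforehand. The forecaster thought that a single motion would carry the reaction, so it expected one stage with no intermediate.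

How are the numbers along the path to be understood? On energies, energies are given in electronic energy at B3LYP-D3(BJ)/def2-SVP in the gas phase, unless something else is named, and a barrier is counted from the minimum at the reactant end of the path. On bonding, the bond orders are of Wiberg's kind, in the IAO basis.

Where does the top of the path lie, and how does the new bond stand there? The calculation gives this point: 42% into the stretch of the path in which the bonds change, the electronic energy at B3LYP-D3(BJ)/def2-SVP in the gas phase stands at 93.9 kcal/mol above the minimum at the reactant end of the path; N5-C6 is 1.82 Å long (bond order 0.53). On the position: the blind forecast that the transition state would be late does not hold: judged by how far the bond changes have come, the transition state is central.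

How high is the climb? The calculation gives a barrier of 93.9 kcal/mol in electronic energy above the minimum at the reactant end of the path at B3LYP-D3(BJ)/def2-SVP in the gas phase. Beside it stands a barrier of 94.0 kcal/mol in electronic energy above the minimum at the reactant end of the path at ωB97M-V/def2-TZVP//B3LYP-D3(BJ)/def2-SVP in the gas phase. On the height: the blind forecast of 60.0 kcal/mol for the barrier in electronic energy above the minimum at the reactant end of the path at B3LYP-D3(BJ)/def2-SVP in the gas phase came out 33.9 kcal/mol too low.

What is there to look at beyond the top? The same bond and the energy, now near the product end of the stretch: 91% into the stretch of the path in which the bonds change, the electronic energy at B3LYP-D3(BJ)/def2-SVP in the gas phase stands at 83.7 kcal/mol above the minimum at the reactant end of the path; N5-C6 is 1.61 Å long (bond order 0.80).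

Does anything interrupt the path between its two ends? On its shape: the blind forecast that the path would run in one stage holds: the path runs in one stage.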